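`C[C:9](=[O:2])[C:3](c1cccnc1)=[C:8]=[O:5].CO[C:1]#[CH:4]>>CO[c:1]1[c:8](=[O:5])[c:3](-c2cccnc2)[c:9](C)[o:2][cH:4]1`

`C[C:9](=[O:2])[C:3](c1ccccn1)=[C:8]=[O:5].CO[C:1]#[CH:4]>>CO[c:1]1[c:8](=[O:5])[c:3](-c2ccccn2)[c:9](C)[o:2][cH:4]1`

Each of the two reactions drawn here, read from left to right, is a [4+2] cycloaddition of an alpha-oxoketene with an alkyne to a 4H-pyran-4-one.

The 3-pyridyl member and the 2-pyridyl member share the alkyne `[CH:4]#[C:1]OC`, which carries a methoxy group on C1 and a hydrogen on C4. Their ketenes share a frame: C3 is bonded to the ketene carbon C8, which carries O5, and to the carbonyl carbon C9, which carries O2 and a methyl group. Two bonds form in each reaction: O2-C4 joins the carbonyl oxygen to the alkyne carbon bearing hydrogen, and C8-C1 joins the ketene carbon to the alkyne carbon bearing the methoxy group. No bond breaks outright. C9-C3 rises to a double bond. O2-C9 drops to a single bond, and C3-C8 drops to a single bond. C4-C1 passes from a triple bond to a double bond.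

The one group that is changed stands on C3. In the 3-pyridyl member, the ketene `C[C:9](=[O:2])[C:3](=[C:8]=[O:5])c1cccnc1` has a pyridine ring joined through a carbon separated from the ring nitrogen by one ring carbon. In the 2-pyridyl member, the ketene `C[C:9](=[O:2])[C:3](=[C:8]=[O:5])c1ccccn1` has that ring joined through the carbon bonded to the ring nitrogen. C3 forms no new bond itself and stands next to C8, which does. Each product holds a six-membered ring of five carbons and one oxygen. In that ring, C8 carries O5 as a ketone oxygen, C1 the methoxy group, C3 the pyridyl group, C9 the methyl group and C4 a hydrogen. The products are `COc1coc(C)c(-c2cccnc2)c1=O` for the 3-pyridyl member and `COc1coc(C)c(-c2ccccn2)c1=O` for the 2-pyridyl member.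

The barriers are given in electronic energy, in the gas phase; at 1.0 kcal/mol or less a gap counts as too close to call; the energies at both levels rest on the geometries optimised at B3LYP-D3(BJ)/def2-SVP; for either member a barrier is the height above the separated molecules.

At B3LYP/def2-SVP, the 3-pyridyl member has a barrier of 25.6 kcal/mol and the 2-pyridyl member one of 28.4 kcal/mol; the gap is 2.8 kcal/mol, and the lower barrier is the 3-pyridyl member's.

The 3-pyridyl member comes to a barrier of 19.1 kcal/mol at B3LYP-D3(BJ)/def2-SVP, the 2-pyridyl member to one of 21.9 kcal/mol; the 3-pyridyl member's is the lower by 2.8 kcal/mol.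

From B3LYP/def2-SVP to B3LYP-D3(BJ)/def2-SVP the 3-pyridyl member's barrier moves by -6.5 kcal/mol and the 2-pyridyl member's by -6.5 kcal/mol; the gap, the 2-pyridyl member's barrier less the 3-pyridyl member's, stays at +2.8 kcal/mol: unchanged to the tenth.

Among 299 counted pairs that 216 reactions of the class form, a single barrier moves by a median of 5.7 kcal/mol, the gap of a pair by a median of 0.3 kcal/mol, signs left aside; eight of ten gaps stay within 0.6 kcal/mol; of the 177 pairs whose gap is called at B3LYP/def2-SVP, the order at B3LYP-D3(BJ)/def2-SVP is the same in 172, the reverse in none and too close to call in 5; the count takes in this pair too.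

Turning to a further pair of the class, take the gap at B3LYP/def2-SVP as the estimate of the gap at B3LYP-D3(BJ)/def2-SVP, usually to within 0.6 kcal/mol; against a gap's 0.3 kcal/mol, a barrier's own median move is 5.7 kcal/mol: twice as much or more; these numbers leave aside how near either level comes to the truth.

Worked on this pair: a move of 0.0 kcal/mol, within the allowance of 0.6 kcal/mol; the 3-pyridyl member has the lower barrier at B3LYP/def2-SVP and at B3LYP-D3(BJ)/def2-SVP alike: the order holds.

How often such an estimate holds was counted on some computed cases of the class; for further cases it may hold less often.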